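`CC[C:9]#[N+:1][CH2-:7].C/[N:2]=[CH:5]/CC(F)(F)F`

Both reactions share one molecule, `[CH2-:7][N+:1]#[C:9]CC`, with an ethyl group on C9 and a methylene end at C7. Both also use an imine with a methyl group on N2. I write out the trifluoromethyl member as drawn: `CC[C:9]#[N+:1][CH2-:7].C/[N:2]=[CH:5]/CC(F)(F)F>>CC[C:9]1=[N:1][CH2:7][N:2](C)[C@@H:5]1CC(F)(F)F`. I read the bonds off it. C9-C5 forms. C7-N2 forms. C5-N2 drops to a single bond, and C9-N1 drops to a double bond. Three atoms from the first molecule and two from the imine make up the drawn five-membered ring.

Now the one thing that differs. In the difluoromethyl member the imine is `C/[N:2]=[CH:5]/CC(F)F`. C5 carries a methylene in both. That methylene carries the trifluoromethyl group in one member and the difluoromethyl group in the other. One fluorine of the one group is a hydrogen in the other. The change sits on no reacting atom. A methylene carbon stands between it and C5.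

I have two questions to start with. What does this swap do to the barrier? What does it do at the transition state?

I need energies now. What follows is electronic energy at ωB97M-V/def2-TZVP on geometries from B3LYP-D3(BJ)/def2-SVP in the gas phase wherever nothing else is named, with each barrier counted from the separated molecules. I take the swap from one member to the other: going from the trifluoromethyl member to the difluoromethyl member lowers the barrier in electronic energy above the separated molecules at ωB97M-V/def2-TZVP//B3LYP-D3(BJ)/def2-SVP in the gas phase by 1.2 kcal/mol, from 4.8 kcal/mol to 3.6 kcal/mol. I note that and move on.

Now the transition states. The bond orders are of Wiberg's kind, in the IAO basis, at B3LYP-D3(BJ)/def2-SVP. Where does each one stand on the path? The transition state is early in both members.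

The new bond at C5 ends on the atom that carries the changed chain. I start with C9-C5, then take C7-N2, in both members. How far has each come? The two members are about the same in the mean share of their change in bond order that the two forming bonds have made, the share of its change in bond order that C9-C5 has made and the share of its change in bond order that C7-N2 has made, all at the transition state.

I commit to that and turn to what differs. How evenly do the bonds change in each member? The synchronicity at the transition state of the difluoromethyl member, 0.81, is smaller than that at the transition state of the trifluoromethyl member, 0.88.

Where does the step end, with the ring closed? The reaction energy in electronic energy between the separate, relaxed molecules of the two sides at ωB97M-V/def2-TZVP//B3LYP-D3(BJ)/def2-SVP in the gas phase for the difluoromethyl member, -69.3 kcal/mol, is lower than that for the trifluoromethyl member, -67.8 kcal/mol.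

I take one last look at the two barriers. The barrier in electronic energy above the separated molecules at B3LYP-D3(BJ)/def2-SVP in the gas phase for the trifluoromethyl member, 2.5 kcal/mol, is higher than that for the difluoromethyl member, -0.4 kcal/mol.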